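Question: for the step `[CH:2]#[N+:9][CH2-:5].c1ccc(CC[C:7]#[CH:4])cc1>>c1ccc(CC[C:7]2=[CH:4][CH2:5][N:9]=[CH:2]2)cc1`, which bonds are made and broken, and what does the calculation give for its barrier?

As drawn, from left to right, this step is a 1,3-dipolar cycloaddition of a nitrile ylide to an alkyne.

C2-C7 and C5-C4 are the two bonds to be made, and no bond is drawn as broken. C2 is the terminal carbon of the ylide: it bears one hydrogen and is triple-bonded to N9, which carries the formal positive charge. N9 is also bonded to C5, a methylene end with the formal negative charge. In the alkyne, C4 is the terminal carbon and bears one hydrogen, while C7 bears a two-carbon chain that ends in a phenyl ring. C7-C4 drops to a double bond. The carbon-nitrogen triple bond at C2 becomes a double bond to N9. The product has a new five-membered ring of C2, C7, C4, C5 and N9, in which C5 is a methylene group between N9 and C4, and it has no formal charges.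

Measured from the separated molecules, the two barriers share one level, B3LYP-D3(BJ)/def2-SVP in the gas phase, which also gave geometries and harmonic frequencies; in this class two molecules meet at the saddle point. A barrier with zero-point energy is the electronic barrier plus the change in the energy that vibrations retain at absolute zero. The electronic barrier of this step, 5.4 kcal/mol, becomes 6.7 kcal/mol with zero-point energy: the correction amounts to +1.3 kcal/mol. Four in five of 167 counted steps of the class show a correction from +0.5 kcal/mol to +1.2 kcal/mol, median +0.9 kcal/mol; this step's correction lies over that range. For a further step of the class: its electronic barrier plus 0.9 kcal/mol, margin 0.4 kcal/mol: enough in at least four of five counted steps. Applied here the rule yields 6.3 kcal/mol, the calculation 6.7 kcal/mol; that leaves 0.4 kcal/mol, which is inside the margin; the margin is the greater distance from the median to an end of the range, so a step past the end nearer the median may still fall inside it.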